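The bonds to be made in `[CH:8]#[N+:9][S-:5].COC(=O)[C:6]#[N:1]>>COC(=O)[c:6]1[s:5][n:9][cH:8][n:1]1` are C8-N1 and S5-C6. The step drawn here, read from left to right, is a 1,3-dipolar cycloaddition of a nitrile sulfide to a nitrile.

What are the two partners? The nitrile sulfide `[CH:8]#[N+:9][S-:5]` is a chain of three atoms, C8, N9 and S5. C8 carries one hydrogen and a triple bond to N9, N9 carries a formal positive charge, and S5 carries a formal negative charge. The nitrile `COC(=O)[C:6]#[N:1]` has a triple bond between N1 and C6, and C6 carries a methyl ester group through its carbonyl carbon.

What stands on the other side? The product `COC(=O)[c:6]1[n:1][cH:8][n:9][s:5]1` is a five-membered ring of one sulfur, two nitrogens and two carbons, with no formal charges. Its ring runs from S5 to N9, C8, N1, C6 and back to S5.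

What becomes of the two triple bonds? C8-N9 and N1-C6 each give up one of their three bonds and remain as bonds of the ring.

Both levels are run on one set of geometries, from B3LYP-D3(BJ)/def2-SVP; a reaction energy is the difference between the separate, relaxed molecules of the two sides; the energies are electronic, in the gas phase. At M06-2X/def2-TZVP this step's reaction energy is -61.5 kcal/mol; at ωB97M-V/def2-TZVP it is -65.5 kcal/mol, a shift of -4.0 kcal/mol. Within the class, over 61 counted steps, the median shift is -5.0 kcal/mol and eight of ten fall between -5.6 kcal/mol and -4.2 kcal/mol; this step is among those counted and lies over that span. For a further step in this class, the class's rule gives its reaction energy at ωB97M-V/def2-TZVP as the one at M06-2X/def2-TZVP less 5.0 kcal/mol; the margin is 0.8 kcal/mol, as far as that span reaches from the median; the margin tells how well the one level can stand in for the other in this class, not how accurate either is. Worked on this step, -61.5 kcal/mol less 5.0 kcal/mol makes -66.5 kcal/mol; the calculation at ωB97M-V/def2-TZVP has -65.5 kcal/mol, a gap of 1.0 kcal/mol, outside the margin.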